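Two drawings to start with: the first reaction is `[H]/[N:13]=[C:15](C=O)/[C:3](N)=[CH:11]\[NH2:10]>>[H]/[N:10]=[CH:11]/[C:3](N)=[C:15](/C=O)[NH2:13]`, and the second reaction is `C[C-:12]=[N+:8]=[CH:6][N:14]=[C:9]=N>>[H]/N=[C:9]1/[C:12](C)=[N:8][CH:6]=[N:14]1`. I read them the way I read any scheme: atom by atom, labels in hand, looking for what has moved.

Start with the first reaction. What goes in is an open chain of five heavy atoms, running N13, C15, C3, C11, N10, with groups hanging off its middle. At one end N13 is an imine nitrogen with its own hydrogen, double-bonded to C15. C15 also holds the aldehyde group. C3 holds an amino group and is double-bonded to C11. At the other end C11 holds a hydrogen and N10, and N10 is an amino nitrogen, with H10 as one of its hydrogens. So the chain has an imine at one end, an amino group at the other, and a carbon-carbon double bond between them.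

The change is a hydrogen moving along that chain. H10 leaves N10 and lands on N13: N10-H10 breaks and N13-H10 forms. The heavy atoms keep every link they had, and what shifts is where the double bonds are drawn. N10-C11 rises to a double bond, and C3-C11 drops to a single bond. C3-C15 rises to a double bond, and C15-N13 drops to a single bond. What was missing at the start is an imine at N10 and an amino group at N13, right beside the aldehyde group. The two ends of the chain have swapped roles, and the amino group on C3 comes through as drawn.

All barriers here stand at ωB97M-V/def2-TZVP on geometries from B3LYP-D3(BJ)/def2-SVP in the gas phase; each barrier is counted from the minimum at the reactant end of the path. A frequency calculation at B3LYP-D3(BJ)/def2-SVP gives the zero-point and thermal terms; the temperature is 298.15 K. The barrier of the first reaction, kind by kind, in kcal/mol: 9.8 (electronic energy), 7.0 (with zero-point energy), 6.6 (enthalpy), 7.6 (free energy, harmonic, 1 atm), 7.5 (free energy, low modes after Grimme, 1 M).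

The second reaction's starting material looks odd on the page. It is an open chain too, and it carries formal charges: C12 bears a minus and N8 a plus. A methyl group sits on C12, C12 is double-bonded to N8, and N8 is double-bonded to C6, which holds a hydrogen. C6 is joined by a single bond to N14, N14 is double-bonded to C9, and C9 is double-bonded again to a terminal nitrogen with a hydrogen on it. That gives two runs of cumulated double bonds, one around N8 and one around C9.

The change is a ring closure: the two carbons meet, and C9-C12 forms. Every link drawn in the reactant is still there in the product, and the hydrogens stay where they were. Around the new ring the double bonds shift. C9-N14 drops to a single bond, C6-N14 rises to a double bond, and C6-N8 drops to a single bond. What stands at the end is a five-membered ring of three carbons and two nitrogens, with a methyl group on one ring carbon and an imine outside the ring on another. The formal charges are gone.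

The second reaction's barrier in kcal/mol: electronic energy 12.7; with zero-point energy 12.3; enthalpy 11.6; free energy (harmonic, 1 atm) 13.5; free energy (low modes after Grimme, 1 M) 13.2. A move of the standard state from 1 atm to 1 M changes neither free-energy barrier: one species goes in and one saddle point comes out in each reaction. Apart from the standard state, the last step moves the first reaction's barrier by -0.1 and the second's by -0.3 kcal/mol: the low modes' treatment after Grimme.

Back to the drawings, with both in view. Each holds four carbons and three nitrogens, and the first reaction carries an oxygen in its aldehyde group as well. Each starts as an open chain of double bonds, and each ends with an imine nitrogen that carries a hydrogen. They part plainly in what happens to the chain. The first reaction stays an open chain from start to finish and moves a hydrogen between two nitrogens. The second reaction closes a ring between two carbons and leaves its hydrogens alone. The first reaction shows no formal charges on either side of the arrow, while the second reaction has a pair of them at the start and none at the end. In the chain with the aldehyde group, hydrogens sit on all three nitrogens, on C11 and on the aldehyde carbon. In the charged chain, they sit on the methyl group, on C6 and on the terminal nitrogen.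

For these two open chains, in the first reaction a hydrogen is among the atoms whose bonds form or break, in the second reaction none is; both start from one molecule and end as one; the two are paired because their electronic barriers lie within 5.0 kcal/mol, their heavy atoms within three, they share no molecule and are not of one class. In electronic energy the second reaction's barrier is the higher by 2.9 kcal/mol, in free energy (low modes after Grimme, 1 M) by 5.7 kcal/mol: the gap has grown by 2.8 kcal/mol. Step by step, the first reaction's barrier less the second's changes by -2.4 with zero-point energy, by +0.3 on the way to enthalpy, by -0.9 on the way to free energy and by +0.2 kcal/mol in the last step; a plus raises the first reaction's barrier against the second's. Of the four steps zero-point energy moves the gap most; among pairs of this kind (a hydrogen at the changing bonds in one reaction alone; both from one molecule to one) chosen as this one is, computed alike, in which one step leads at all, it is that step in 74 of every 100. With zero-point energy the first reaction's barrier changes by -2.8 and the second reaction's by -0.4 kcal/mol: the lower step is the first reaction's.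

In the open chain with the aldehyde group, N10-H10 sits on the terminal amino nitrogen, the one attached to C11. As drawn, the first reaction starts with seven bonds to hydrogen, the second with five. Above 2,500 cm-1 the first reaction has seven modes in the reactant and six at the saddle point, the second five and five; in both the first count equals the number of bonds to hydrogen atoms; N10-H10, the one bond to hydrogen that breaks in the first reaction, stands beside one such mode that is missing at its saddle point; the second reaction has no bond to hydrogen that breaks and keeps every such mode. The modes above 2,500 cm-1 move the first reaction's barrier by -4.7 and the second's by -0.2 kcal/mol: the first reaction's part is the lower; all other modes together move the first's by +1.9 and the second's by -0.2 kcal/mol. The zero-point step is the lower where a hydrogen is among the atoms whose bonds form or break, as in 79 of 100 pairs of this kind; here every pair of the kind is counted, whichever step leads, and only the two zero-point steps are compared. Stretches of bonds to hydrogen make up the modes above 2,500 cm-1; the first reaction's saddle point has one such stretch fewer than the reactant, that of the bond to hydrogen that breaks, and that stretch's zero-point energy comes off the barrier; all other modes together close again 2.1 kcal/mol of the gap of 4.5 kcal/mol that the modes above 2,500 cm-1 put between the two zero-point steps.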